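How do I read this step forward, starting from nothing but the drawing: `CN[CH:7]=[O:5].C[C:6](=O)[CH:1](C)[CH3:4]>>C[CH:1]=[CH2:4].CN[CH:7]([OH:5])[C:6](C)=O`?

Start with what sits on the reacting atoms. In the ketone `C[C:6](=O)[CH:1](C)[CH3:4]`, C6 is the carbonyl carbon; it carries a methyl group and is bonded to C1. C1 bears a methyl group of its own and also the methyl carbon C4, and C4 holds the hydrogen H4. In the amide `CN[CH:7]=[O:5]`, C7 is the carbonyl carbon, O5 is its oxygen, and C7 carries a hydrogen and a methylamino nitrogen.

Now compare the two sides of the arrow. C6 has left C1 and sits on C7, while H4 has left C4 and sits on O5. So C6-C7 forms, H4-O5 forms, C1-C6 breaks and C4-H4 breaks. C1-C4 rises to a double bond, which gives propene, `[CH2:4]=[CH:1]C`, and C7-O5 drops to a single bond in `CN[CH:7]([OH:5])[C:6](C)=O`. The methyl group on C6 and the methylamino nitrogen on C7 stay where they are. Trace the atoms H4, C4, C1, C6, C7, O5 and back to H4: at the transition state the reacting atoms form a ring of six.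

Before any numbers, let us follow what a forecaster expected from this drawing. The forecaster reasoned that the barrier would have to pay for two strong bonds breaking. It expected C1-C6 to break with no push from a heteroatom, and it expected H4 to leave an unactivated methyl group. It reasoned that the nitrogen lone pair would make C7 a reluctant acceptor. The forecaster expected the transfer of H4 from C4 to O5 to be the easiest part and to lead. It pictured C6 swinging onto C7 only once H4 was largely across. The forecaster expected the products to lie above the starting pair. It concluded that the transition state should be late because the reaction would run uphill. It inferred that hydrogen motion and then acyl bonding would make the path run in two stages.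

Now turn to the calculation. The level is B3LYP-D3(BJ)/def2-SVP in the gas phase and the energies are given in electronic energy, unless something else is named; a barrier is counted from the complex of the two partners. The bond orders are of Wiberg's kind, in the IAO basis.

Keep your eye on the four ring bonds that form or break, beginning near the start of the stretch where the bonds change. At 2% of the stretch of the path in which the bonds change the electronic energy at B3LYP-D3(BJ)/def2-SVP in the gas phase is 35.0 kcal/mol above the complex of the two partners, with C6-C7 at 2.32 Å (bond order 0.05), H4-O5 at 1.77 Å (0.05), C1-C6 at 1.70 Å (0.88), C4-H4 at 1.09 Å (0.90).

Where does the transition state lie on that stretch? The transition state lies at 55% of the stretch of the path in which the bonds change.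

Look at the same four bonds at that saddle point. At 55% of the stretch of the path in which the bonds change the electronic energy at B3LYP-D3(BJ)/def2-SVP in the gas phase is 87.9 kcal/mol above the complex of the two partners, with C6-C7 at 1.89 Å (bond order 0.51), H4-O5 at 1.26 Å (0.39), C1-C6 at 2.10 Å (0.39), C4-H4 at 1.31 Å (0.48). The point at 55% of that stretch is not the path's end: its energy stands 53.1 kcal/mol above the minimum at the product end of the path. The calculation finds a reaction energy in electronic energy between the minima at the two ends of the path at B3LYP-D3(BJ)/def2-SVP in the gas phase that comes to 34.8 kcal/mol.

How high is the saddle point? The climb comes to a barrier of 87.9 kcal/mol in electronic energy above the complex of the two partners at B3LYP-D3(BJ)/def2-SVP in the gas phase. Beside it stands a barrier of 95.1 kcal/mol in electronic energy above the complex of the two partners at ωB97M-V/def2-TZVP//B3LYP-D3(BJ)/def2-SVP in the gas phase. The blind forecast of 63.0 kcal/mol for the barrier in electronic energy above the complex of the two partners at B3LYP-D3(BJ)/def2-SVP in the gas phase lies 24.9 kcal/mol under the calculated value.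

For the place of the saddle point on the path, the blind forecast that the transition state would be late does not hold: judged by how far the bond changes have come, the transition state is central.

Do the bonds move one after the other, or in pairs? Along the path C6-C7 and H4-O5 change together. At the transition state, C1-C6 and C6-C7 are about equally far along, and at the transition state, C4-H4 and H4-O5 are about equally far along.

On the timing of the hydrogen's departure, the blind forecast that C4-H4 would change before C6-C7 along the path stays open: the calculation does not settle it. Concerning the overall shape of the path, the forecast that the path would run in two stages does not hold: the path has a single stage.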